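`CC(C)/[CH:1]=[S+:2]/[O-:9].CC[C:6](C)=[CH2:3]>>CC[C@@:6]1(C)[C@H:1](C(C)C)[S:2][O:9][CH2:3]1`

`CC(C)/[CH:1]=[S+:2]/[O-:9].C[C:6](c1ncco1)=[CH2:3]>>CC(C)[C@H:1]1[S:2][O:9][CH2:3][C@:6]1(C)c1ncco1`

The pair shown is made of two reactions of a single class: each time, from left to right as drawn, a 1,3-dipolar cycloaddition of a sulfine (a thiocarbonyl oxide) to an alkene.

One group separates the two alkenes: the ethyl member has an ethyl group where the oxazol-2-yl member has an oxazol-2-yl ring, a five-membered ring of three carbons, one nitrogen and one oxygen. On the left-hand side of both reactions stands the same sulfine: C1 carries an isopropyl group and a hydrogen and is double-bonded to S2, which bears a positive charge and holds O9, which bears a negative one. Beside it stands the alkene, with C3 as its methylene end, double-bonded to C6; C6 carries a methyl group and the changed group. On the right-hand side of each reaction stands one neutral molecule, a ring of five atoms running C1, S2, O9, C3, C6. Two bonds form in both members: C1-C6 and O9-C3. C1-S2 and C6-C3, double on the left, each drops to a single bond. The formal charges on S2 and O9 are gone. The changed group sits directly on C6, an atom whose bonds change: on the alkene carbon at the left, and on the ring carbon bonded to C1 and C3 at the right. In the oxazol-2-yl member it is joined through the ring carbon between nitrogen and oxygen.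

The four numbers rest on the structures optimised at B3LYP-D3(BJ)/def2-SVP; only the level changes; the reaction energies stay electronic and in the gas phase; lower means more negative or less positive, and a lower member is named only where the two differ by more than 1.0 kcal/mol; for both members the reaction energy is taken between the separate, relaxed molecules of the two sides, right-hand side less left-hand side.

At B3LYP-D3(BJ)/def2-SVP the reaction energy of the ethyl member is -39.7 kcal/mol and that of the oxazol-2-yl member -38.9 kcal/mol; the two differ by 0.8 kcal/mol: too close to call.

For the reaction energy at B3LYP-D3(BJ)/def2-TZVP the calculation returns -21.4 kcal/mol for the ethyl member and -20.1 kcal/mol for the oxazol-2-yl member: a difference of 1.3 kcal/mol, and the ethyl member lies lower.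

The oxazol-2-yl member's reaction energy less the ethyl member's equals the energy of an exchange on paper, in which the oxazol-2-yl member's reaction runs forwards and the ethyl member's backwards.

On going from B3LYP-D3(BJ)/def2-SVP to B3LYP-D3(BJ)/def2-TZVP the reaction energy of the ethyl member shifts by +18.3 kcal/mol, the one of the oxazol-2-yl member by +18.8 kcal/mol; with its sign, the difference is +0.8 kcal/mol before and +1.3 kcal/mol after the change, 0.5 kcal/mol apart.

The count for this class covers 480 pairs built from 376 reactions: this change of level shifts a reaction energy by 18.3 kcal/mol and the difference within a pair by 0.6 kcal/mol, median sizes; in eight pairs out of ten the difference changes by at most 1.5 kcal/mol; a lower member is named at B3LYP-D3(BJ)/def2-SVP in 374 pairs; at B3LYP-D3(BJ)/def2-TZVP that member stays lower in 329, gives way in 2, and the call is too close in 43; the pairs counted for the class include this pair.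

For one more pair from the class, the difference at B3LYP-D3(BJ)/def2-TZVP can be put equal to the one at B3LYP-D3(BJ)/def2-SVP, a rule that is off by 1.5 kcal/mol or less eight times out of ten; the lower member stays the lower in 329 of 374 pairs that can be ranked; single reaction energies are shifted at least twice as much, 18.3 kcal/mol against 0.6 kcal/mol in the median; the counts compare one setting with the other and give no verdict on either level.

In this pair the difference changes by 0.5 kcal/mol, within the rule's 1.5 kcal/mol; no ranking can be given at B3LYP-D3(BJ)/def2-SVP; at B3LYP-D3(BJ)/def2-TZVP the ethyl member is the lower.

How often such an estimate holds was counted on some computed cases of the class; for further cases it may hold less often.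

With the geometries unchanged, a better level, ωB97M-V/def2-TZVP, gives reaction energies of -31.5 kcal/mol for the ethyl member and -31.6 kcal/mol for the oxazol-2-yl member. By those values the two reaction energies are too close to rank.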